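Start with what the forecaster could see and what it could not. It had the structures, the bonds that change, the level and the medium. It had no energy, no length and no charge from the calculation. You are in the same seat for the moment. The reaction as drawn is `[H]/[N:5]=[CH:7]/C.C[CH2:6][C:8](O)(O)[OH:1]>>O[C:8](O)=[O:1].C[CH:7]([NH2:5])[CH2:6]C`. Partner A is `C[CH2:6][C:8](O)(O)[OH:1]`, which bears O1, H1, C6 and C8, and partner B is `[H]/[N:5]=[CH:7]/C`, which bears N5 and C7.

What can you read off the drawing? C8 carries three hydroxyl groups and an ethyl group, and that ethyl group is attached through C6. O1 and H1 make up one of the hydroxyl groups. N5 carries one hydrogen and is double-bonded to C7, and C7 carries a methyl group. Which bonds must change? C7-C6 and N5-H1 form, while C6-C8 and H1-O1 break. C8-O1 rises to a double bond, and C7-N5 drops to a single bond. At the transition state the reacting atoms O1, H1, N5, C7, C6 and C8 form a ring of six atoms.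

What would somebody make of this with no computer at hand? The forecaster pictured a carbon analogue of a hydrogen transfer, with C6 as the migrating atom. It reasoned that a hydrogen would pass easily between two partners. It argued that a saturated carbon would have to sit between C8 and C7 in a quasi-pentacoordinate arrangement. It judged that this arrangement would be the costly part. The forecaster thought the proton move to N5 would be easy. It thought the three hydroxyl groups would weaken the departing bond somewhat, but it concluded that neither effect would remove the penalty of carbon migration. The forecaster expected the barrier to carry that penalty. It judged the reaction to be only modestly exothermic, and it concluded that the transition state should be central. It expected C7-C6 to be long at that point. It expected N5-H1 to be the more advanced part of the motion.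

Now to the calculation. What follows is electronic energy at ωB97M-V/def2-TZVP on geometries from B3LYP-D3(BJ)/def2-SVP in the gas phase wherever nothing else is named, with each barrier counted from the complex of the two partners. What does it take to bring the two partners into the shape of the transition state? The 126.2 kcal/mol of electronic energy to distort partner A, the 6.9 kcal/mol of electronic energy to distort partner B and the electronic interaction energy of -83.5 kcal/mol between them add up to the barrier of 49.6 kcal/mol in electronic energy above the separated molecules at B3LYP-D3(BJ)/def2-SVP in the gas phase. The barrier you came for is a barrier of 70.5 kcal/mol in electronic energy above the complex of the two partners at ωB97M-V/def2-TZVP//B3LYP-D3(BJ)/def2-SVP in the gas phase. The blind forecast of 44.0 kcal/mol for the barrier in electronic energy above the complex of the two partners at ωB97M-V/def2-TZVP//B3LYP-D3(BJ)/def2-SVP in the gas phase came out 26.5 kcal/mol too low. How do the two ends of the path compare? Here the calculation has a reaction energy of -16.2 kcal/mol in electronic energy between the minima at the two ends of the path at ωB97M-V/def2-TZVP//B3LYP-D3(BJ)/def2-SVP in the gas phase.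

Next, the geometry. Take the forming carbon-carbon bond, with a C7-C6 distance of 1.55 Å at the product end of the path and a C7-C6 distance of 2.42 Å at the transition state. The forecast of 2.15 Å for C7-C6 came out 0.27 Å too short. The new nitrogen-hydrogen bond has an N5-H1 distance of 1.02 Å at the product end of the path and an N5-H1 distance of 1.07 Å at the transition state. The forecast of 1.25 Å for N5-H1 came out 0.18 Å too long. The breaking carbon-carbon bond shows a C6-C8 distance of 1.54 Å at the reactant end of the path and a C6-C8 distance of 2.13 Å at the transition state. The breaking oxygen-hydrogen bond shows an H1-O1 distance of 0.99 Å at the reactant end of the path and an H1-O1 distance of 1.51 Å at the transition state.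

How far has each bond come? To answer that you need bond orders, and charges are IAO charges and bond orders are Wiberg bond orders in the IAO basis, at B3LYP-D3(BJ)/def2-SVP. The two bonds that change order have a bond order of 1.43 for C8-O1 at the transition state and a bond order of 1.53 for C7-N5. On the forming pair, C7-C6 has covered 27% of the way to its product bond order, while N5-H1 has covered 74% of the way to its product bond order. On the breaking pair, C6-C8 has covered 52% of the way to its product bond order, and H1-O1 has covered 78% of the way to its product bond order. What about the sequence? Along the path N5-H1 changes before C7-C6, and along the path H1-O1 changes before C7-C6. On average the four forming and breaking bonds stand at 58% of their change in bond order at the transition state, and the calculation reports a synchronicity of 0.79 at the transition state. Now the position of the saddle point on the path: the blind forecast that the transition state would be central holds: this is a central transition state.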